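`O=[C:9]=[C:3](Cl)Cl.CN(C)C(=O)C[C:2]#[CH:5]`

Let us begin with what has to be made: the new bonds are C3-C2 and C9-C5, and we read them off the step as drawn, `O=[C:9]=[C:3](Cl)Cl.CN(C)C(=O)C[C:2]#[CH:5]>>CN(C)C(=O)C[C:2]1=[CH:5][C:9](=O)[C:3]1(Cl)Cl`.

The step drawn here, read from left to right, is a [2+2] cycloaddition of a ketene with an alkyne to a cyclobutenone.

On the left, C9 carries the oxygen and is doubly bonded to C3, which carries both chlorines. In the other molecule, C2 and C5 are joined by a triple bond; C5 carries a hydrogen, and C2 carries the methylene that leads to the dimethylamide group. No drawn bond breaks outright. C3-C9 drops to a single bond, and C5-C2 stands as a double bond in the product. The ring we end up with has four atoms: C2, C5, C9 and C3.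

Two things are open on this board. How high is the saddle point between these two sides? And how far does that number differ from one level to the next? We locate the saddle point and the minima on both sides at B3LYP-D3(BJ)/def2-SVP, and each other level we use is a single point on those structures.

For the energies, what follows is electronic energy at B3LYP-D3(BJ)/def2-SVP in the gas phase, with each barrier counted from the separated molecules, wherever nothing else is named. Now the height itself: the calculation finds a barrier that comes to 5.5 kcal/mol above the separated molecules, in electronic energy at B3LYP-D3(BJ)/def2-SVP in the gas phase. Our next single point brings a barrier that comes to 4.2 kcal/mol above the separated molecules, in electronic energy at PBE0-D3(BJ)/def2-SVP//B3LYP-D3(BJ)/def2-SVP in the gas phase. The remaining one brings a barrier that comes to 14.2 kcal/mol above the separated molecules, in electronic energy at ωB97X-D/def2-TZVP//B3LYP-D3(BJ)/def2-SVP in the gas phase.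

Now the other end of the path, the ring product against the two starting molecules. Here we write down a reaction energy that comes to -61.0 kcal/mol between the separate, relaxed molecules of the two sides, in electronic energy at B3LYP-D3(BJ)/def2-SVP in the gas phase. Beside it goes a reaction energy that comes to -70.0 kcal/mol between the separate, relaxed molecules of the two sides, in electronic energy at PBE0-D3(BJ)/def2-SVP//B3LYP-D3(BJ)/def2-SVP in the gas phase. The third entry on the board is a reaction energy that comes to -57.8 kcal/mol between the separate, relaxed molecules of the two sides, in electronic energy at ωB97X-D/def2-TZVP//B3LYP-D3(BJ)/def2-SVP in the gas phase.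

We return to the barriers and set each one beside the barrier at the level of the geometry, in the same order as before.

With B3LYP-D3(BJ)/def2-SVP as the reference, PBE0-D3(BJ)/def2-SVP//B3LYP-D3(BJ)/def2-SVP gives a barrier, counted from the separated molecules, that is 1.3 kcal/mol lower, in electronic energy in the gas phase.

With B3LYP-D3(BJ)/def2-SVP as the reference, ωB97X-D/def2-TZVP//B3LYP-D3(BJ)/def2-SVP gives a barrier, counted from the separated molecules, that is 8.7 kcal/mol higher, in electronic energy in the gas phase.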